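`COC(=O)[c:9]1[n:7][n:3][n:4](-c2ccc(C#N)cc2)[n:6]1`

Find the bonds to be made and broken in this reaction, and you land on C9-N7 and N4-N3: `COC(=O)[c:9]1[n:7][n:3][n:4](-c2ccc(C#N)cc2)[n:6]1>>COC(=O)[C:9]#[N+:6][N-:4]c1ccc(C#N)cc1.[N:7]#[N:3]`. As drawn, from left to right, this step is a loss of dinitrogen from a 2-substituted tetrazole to a nitrile imine. What do you start from? You start from a five-membered ring of one carbon and four nitrogens, which you read round as C9, N7, N3, N4, N6 and back to C9. Which ring atoms carry something? C9 carries a methyl ester group, attached through its carbonyl carbon. N4 carries a phenyl ring with a cyano group para to that nitrogen. N3, N6 and N7 carry no substituent at all. What has to break? C9-N7 breaks and N4-N3 breaks, and you can search the drawing for a new bond between two atoms and find none. Which atoms leave? N7 and N3, neighbours in the ring, depart as a pair, and you see them on the right as dinitrogen, drawn with a triple bond between them. What remains is an open chain of C9, N6 and N4. In it, you find C9-N6 drawn as a triple bond, a formal positive charge on N6 and a formal negative charge on N4. The chain has the ester group at one end and the cyano-bearing phenyl ring at the other. The level is B3LYP-D3(BJ)/def2-SVP throughout, and the kind of energy is electronic; every structure stays as optimised in the gas phase; a solvent model changes the energy alone; every barrier is taken from the reactant at its lowest located minimum. This step has a barrier of 33.6 kcal/mol in the gas phase and one of 36.5 kcal/mol in a conductor-like polarizable continuum model of acetonitrile: a change of +2.9 kcal/mol. In the class as counted, 274 steps, the median of the shifts is +3.0 kcal/mol, and +1.0 kcal/mol to +3.6 kcal/mol is the span of eight in ten; this step belongs to those counted and lies within that span. Turning to a further step of this class, add 3.0 kcal/mol to its barrier in the gas phase to estimate the one in the conductor-like model of acetonitrile, in most cases within 2.0 kcal/mol, the farthest that the span runs from its median; what the margin covers is the shift's spread among the counted steps, not a model's error; with 2.0 kcal/mol of margin on 3.0 kcal/mol, eight cases of ten share the sign of the shift, while its size runs from +1.0 kcal/mol to +3.6 kcal/mol. With this step's own numbers the rule reads 33.6 kcal/mol plus 3.0 kcal/mol, or 36.6 kcal/mol, while the conductor-like model of acetonitrile gives 36.5 kcal/mol, so that 0.1 kcal/mol lies between the two, inside the margin; the barrier in the gas phase, left as it is, lies 2.9 kcal/mol from the value computed in the conductor-like model of acetonitrile.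

How often such an estimate holds was counted on some computed cases of the class; for further cases it may hold less often.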